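What the forecaster could see was the drawn reaction, the bonds that change, the level and the medium. What it could not see was any number of the calculation. The reaction as drawn is `C=C/[CH:9]=[N+:4](/C)[CH2-:5].c1cncc([C:3]#[CH:6])c1>>C=C[C@@H:9]1[N:4](C)[CH2:5][CH:6]=[C:3]1c1cccnc1`. The step drawn here, read from left to right, is a 1,3-dipolar cycloaddition of an azomethine ylide to an alkyne. Partner A is `C=C/[CH:9]=[N+:4](\[CH2-:5])C`, which bears N4, C5 and C9, and partner B is `[CH:6]#[C:3]c1cccnc1`, which bears C3 and C6.

Reading the drawing as a bench chemist would, C9 carries the vinyl group and is double-bonded to N4. N4 carries a methyl group, and C5 is a bare methylene end on N4. In the other partner, C3 bears the pyridine ring and C6 is the end that bears hydrogen. Two bonds form, C9-C3 and C5-C6, and a five-membered ring closes with C9, N4, C5, C6 and C3 as its atoms. C9-N4 drops to a single bond, and the triple bond C3-C6 ends as the double bond of the ring.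

The forecaster reasoned that the pyridine ring should pull the larger coefficient of the empty alkyne orbital toward C6. It reasoned that the filled orbital of partner A should have its largest coefficient on the unsubstituted C5. The forecaster concluded that C5-C6 would be the shorter bond at the transition state, and that C9-C3, between the two substituted ends, would stay longer. The forecaster thought the ylide a highly reactive partner and the alkyne a good one. It reasoned that the vinyl group on C9 should damp partner A slightly. The forecaster expected the pyridine ring to speed the addition. From these points it inferred a figure for the barrier above the complex. The forecaster reasoned that the strong release of energy would make the transition state early, with both forming bonds still long.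

Now the calculation. The level is ωB97M-V/def2-TZVP//B3LYP-D3(BJ)/def2-SVP in the gas phase, the energies are given in electronic energy and a barrier is counted from the complex of the two partners, unless something else is named. Over the whole step the calculation gives a reaction energy of -76.2 kcal/mol at ωB97M-V/def2-TZVP//B3LYP-D3(BJ)/def2-SVP in the gas phase, in electronic energy, between the minima at the two ends of the path. How hard is the step to get over? The figure a chemist looks for here is a 4.9 kcal/mol barrier at ωB97M-V/def2-TZVP//B3LYP-D3(BJ)/def2-SVP in the gas phase, in electronic energy, above the complex of the two partners. The blind forecast of 9.0 kcal/mol for the barrier in electronic energy above the complex of the two partners at ωB97M-V/def2-TZVP//B3LYP-D3(BJ)/def2-SVP in the gas phase proved 4.1 kcal/mol too high.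

The path runs in one stage, through a saddle point with a single imaginary frequency of 261i cm-1. How far apart are the two ring ends at that point? The optimised structure has C5-C6 at 2.35 Å at the transition state, next to C5-C6 at 1.50 Å at the product end of the path. The blind forecast of 2.20 Å for C5-C6 at the transition state proved 0.15 Å too short, which counts as a hit. The other new bond stands with C9-C3 at 2.86 Å, next to C9-C3 at 1.52 Å at the product end of the path. The blind forecast of 2.50 Å for C9-C3 at the transition state proved 0.36 Å too short. In the motion across the top, C5-C6 makes up 93% of the stretching of the two forming bonds in the imaginary mode, and C9-C3 makes up 7% of the stretching of the two forming bonds in the imaginary mode.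

Getting the partners into shape for that saddle point has a price. The electronic distortion energy of partner A at B3LYP-D3(BJ)/def2-SVP in the gas phase, 3.4 kcal/mol, and that of partner B, 4.2 kcal/mol, are about the same. Set beside that price is an electronic interaction energy of -14.0 kcal/mol between the two distorted partners at the transition state at B3LYP-D3(BJ)/def2-SVP in the gas phase.

Two more measures come in here: by bond order is meant the Wiberg bond order in the IAO basis, by charge the IAO charge, at B3LYP-D3(BJ)/def2-SVP. As for charge, partner A has given up 0.18 e of charge at the transition state, and partner B has taken up 0.18 e of charge at the transition state. Among the bonds already present, the saddle point has a C3-C6 bond order of 2.58 at the transition state, a C9-N4 bond order of 1.31 and an N4-C5 bond order of 1.32. What of the new bonds? The bond order of C9-C3 at the transition state, 0.09, is smaller than that of C5-C6, 0.25. Along the path C9-C3 lags behind C5-C6. C9-C3 has covered 8% of the way to its product bond order at the transition state, and C5-C6 has covered 22% of the way to its product bond order. One figure for the balance between them is a synchronicity of 0.52 at the transition state. The two forming bonds have made 15% of their change in bond order on average at the transition state. The blind forecast that the transition state would be early holds: the saddle point is early.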